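`O=[C:8]=[CH:9]F.Fc1cc(F)cc([CH:2]=[O:1])c1`

Start with C9 of the ketene: it carries one fluorine and one hydrogen, and its remaining neighbour is C8. C8 has two neighbours, C9 and a terminal oxygen, and is double-bonded to both. This molecule is fluoroketene, `O=[C:8]=[CH:9]F`. The other partner is a benzaldehyde, `Fc1cc(F)cc([CH:2]=[O:1])c1`. Its aldehyde carbon is C2, which carries a hydrogen and the aromatic ring and is double-bonded to O1. The ring has two fluorines, both meta to the carbon that bears C2, and hydrogens at its ortho and para positions.

The whole change as drawn: `O=[C:8]=[CH:9]F.Fc1cc(F)cc([CH:2]=[O:1])c1>>O=[C:8]1[C@H:9](F)[C@H:2](c2cc(F)cc(F)c2)[O:1]1`. Look at the reacting atoms one at a time. C9-C2 forms, joining the ketene's fluorine-bearing carbon to the aldehyde carbon. C8-O1 forms in the same step, joining the ketene's central carbon to the aldehyde oxygen. C9-C8 drops to a single bond, and C2-O1 drops to a single bond.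

Neighbour count, for my own checking: C9 goes from three to four, C2 from three to four, C8 from two to three, O1 from one to two.

The product is `O=[C:8]1[O:1][C@@H:2](c2cc(F)cc(F)c2)[C@H:9]1F`, a lactone with a four-membered ring. Going round that ring: O1, C8, C9, C2, and back to O1. C8 is now the lactone carbonyl carbon and keeps the unlabelled oxygen as its exocyclic double bond. The fluorine stays on C9, with its hydrogen, right next to the carbonyl carbon. The difluorophenyl ring stays on C2, with the former aldehyde hydrogen, right next to O1, and its two meta fluorines keep their places. C9 and C2 are ring neighbours, and each is a stereocentre, with its configuration as written in the product.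

A card of this reaction's class is counted over 40 reactions that we have computed ourselves, each with a path that joins its two ends; each is, as drawn, a [2+2] cycloaddition of a ketene with a carbonyl compound to a beta-lactone; all of them pair a monosubstituted ketene with an aromatic aldehyde. The level is ωB97M-V/def2-TZVP//B3LYP-D3(BJ)/def2-SVP in the gas phase, the energies are electronic, and a barrier counts from the separated molecules. On the card the middle eight tenths of the barriers run from 12.4 kcal/mol to 24.0 kcal/mol, around a median of 19.0 kcal/mol. As an estimate for a member left out, the median of the others has a mean absolute error of 3.7 kcal/mol; for 30% of the members it lies within two kcal/mol. Made without this reaction, the estimate is 19.1 kcal/mol. The barrier from the calculation itself is 13.3 kcal/mol. Against the card's middle eight tenths this barrier lies inside the span. The estimate is 5.8 kcal/mol too high; this miss is larger than the card's mean error, 3.7 kcal/mol. At the saddle point, C9-C2: between 2.45 Å and 2.60 Å in eight of ten of the card's reactions, 2.55 Å by the card's estimate, 2.45 Å in the calculation; C8-O1: between 1.62 Å and 1.78 Å in eight of ten of the card's reactions, 1.70 Å by the card's estimate, 1.80 Å in the calculation. As judged by how far its bonds have changed, the saddle point is early.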